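What is the barrier of the step `CC(C)C[N:9](C)C.N#C[CH2:8][Br:5]>>CC(C)C[N+:9](C)(C)[CH2:8]C#N.[Br-:5]`, when one and the same saddle point can be quoted as several correct numbers? Two bonds change: N9-C8 forms and C8-Br5 breaks. The step drawn here, read from left to right, is a Menshutkin reaction (an amine with an alkyl halide). On the left, N9 bears two methyl groups and an isobutyl group, and C8 is a methylene carbon between the cyano group and Br5. On the right, N9 carries four carbon substituents and a positive formal charge, and Br5 stands alone with a negative one, so two neutral molecules become a cation and an anion.

Three questions are open. From which starting point is the barrier counted, the separated molecules or the complex they form? What does each level of theory give on the same geometries? What does the medium do to the number?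

An answer needs a number to start from. What follows is electronic energy at ωB97M-V/def2-TZVP on geometries from B3LYP-D3(BJ)/ma-def2-SVP (with p functions on hydrogen) in a conductor-like polarizable continuum model of acetonitrile wherever nothing else is named, with each barrier counted from the separated molecules; the geometries were optimised in that medium too. For the climb from the two partners, the calculation gives a 12.5 kcal/mol barrier in electronic energy above the separated molecules at ωB97M-V/def2-TZVP//B3LYP-D3(BJ)/ma-def2-SVP (with p functions on hydrogen) in a conductor-like polarizable continuum model of acetonitrile. Those two partners also meet in a complex, and this complex is the minimum at the reactant end of the path. Taken from that minimum, the same saddle point carries a 13.6 kcal/mol barrier in electronic energy above the complex of the two partners at ωB97M-V/def2-TZVP//B3LYP-D3(BJ)/ma-def2-SVP (with p functions on hydrogen) in a conductor-like polarizable continuum model of acetonitrile. How far apart do the two zeros lie where the geometries were optimised? Counted from the complex of the two partners the barrier in electronic energy at B3LYP-D3(BJ)/ma-def2-SVP (with p functions on hydrogen) in a conductor-like polarizable continuum model of acetonitrile is 3.5 kcal/mol higher than counted from the separated molecules. The depth of the complex is no sharp number here: in a double-zeta basis close partners borrow each other's basis functions, and that lowers both the complex and the transition state by a few kcal/mol against the separated molecules.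

Now the level of theory, on unchanged geometries. Which barrier does each level give? With the saddle point and the minima on both sides kept as optimised at B3LYP-D3(BJ)/ma-def2-SVP (with p functions on hydrogen), the barrier in electronic energy above the separated molecules in a conductor-like polarizable continuum model of acetonitrile comes to 3.5 kcal/mol at B3LYP-D3(BJ)/ma-def2-SVP (with p functions on hydrogen), 11.0 kcal/mol at M06-2X/def2-TZVP, 8.3 kcal/mol at PBE0-D3(BJ)/def2-TZVP, 12.0 kcal/mol at ωB97X-D/def2-TZVP and 12.5 kcal/mol at ωB97M-V/def2-TZVP.

What does the surrounding medium do to the barrier? Going from the gas phase to a conductor-like polarizable continuum model of dichloromethane at B3LYP-D3(BJ)/ma-def2-SVP (with p functions on hydrogen), both on the geometries optimised in a conductor-like polarizable continuum model of acetonitrile, in electronic energy, lowers the barrier, counted from the separated molecules, by 5.5 kcal/mol. Next, going from the gas phase to a conductor-like polarizable continuum model of acetonitrile at B3LYP-D3(BJ)/ma-def2-SVP (with p functions on hydrogen), both on the geometries optimised in a conductor-like polarizable continuum model of acetonitrile, in electronic energy, lowers the barrier, counted from the separated molecules, by 6.2 kcal/mol. Last, going from the gas phase to a conductor-like polarizable continuum model of water at B3LYP-D3(BJ)/ma-def2-SVP (with p functions on hydrogen), both on the geometries optimised in a conductor-like polarizable continuum model of acetonitrile, in electronic energy, lowers the barrier, counted from the separated molecules, by 6.4 kcal/mol.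

Where does the step lead? The step has a reaction energy of -25.8 kcal/mol in electronic energy between the minima at the two ends of the path at B3LYP-D3(BJ)/ma-def2-SVP (with p functions on hydrogen) in a conductor-like polarizable continuum model of acetonitrile. The path shows a reaction energy of -25.3 kcal/mol in electronic energy between the minima at the two ends of the path at ωB97M-V/def2-TZVP//B3LYP-D3(BJ)/ma-def2-SVP (with p functions on hydrogen) in a conductor-like polarizable continuum model of acetonitrile.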